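The bonds I have to account for sit in this step: `[CH:2]#[N+:5][NH-:3].CCC(=O)/[CH:7]=[CH:4]\C>>CCC(=O)[C@@H:7]1[NH:3][N:5]=[CH:2][C@@H:4]1C`. Two bonds form, C2-C4 and N3-C7. C4-C7 drops to a single bond. C2-N5 is drawn triple on the left and double on the right. Nothing is drawn as breaking outright. N5 carries the plus charge and N3 the minus charge in `[CH:2]#[N+:5][NH-:3]`. The carbonyl group stands on C7 in `C/[CH:4]=[CH:7]\C(=O)CC`, and a methyl group stands on C4. The new ring holds C2, C4, C7, N3 and N5, so I count five ring atoms in `CCC(=O)[C@@H]1NN=C[C@@H]1C`.

The step drawn here, read from left to right, is a 1,3-dipolar cycloaddition of a nitrile imine to an alkene.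

In the transition state the reacting atoms form a ring of five atoms, and the carbonyl group is s-cis to the reacting C4-C7 double bond. Now my questions. How high is this saddle point? What happens to that height when I change the kind of energy I quote? Where does the step end up?

I fix the convention before any number: unless something else is named, barriers are counted from the separated molecules and given in electronic energy, in the gas phase, at ωB97M-V/def2-TZVP//B3LYP-D3(BJ)/def2-SVP. I start from the bare electronic energy. The calculation finds a barrier of 5.5 kcal/mol at ωB97M-V/def2-TZVP//B3LYP-D3(BJ)/def2-SVP in the gas phase, in electronic energy, above the separated molecules.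

Next I take the zero-point energy on board. That kind gives a barrier of 7.2 kcal/mol at ωB97M-V/def2-TZVP//B3LYP-D3(BJ)/def2-SVP in the gas phase, in electronic energy with zero-point energy, above the separated molecules. Read as a shift, the barrier, counted from the separated molecules, rises by 1.7 kcal/mol when electronic energy with zero-point energy takes the place of electronic energy at B3LYP-D3(BJ)/def2-SVP in the gas phase.

Enthalpy is my next stop, and for it I have a barrier of 6.5 kcal/mol at ωB97M-V/def2-TZVP//B3LYP-D3(BJ)/def2-SVP in the gas phase, in enthalpy, above the separated molecules.

The free energy of activation is the gap in Gibbs free energy between the reactants and the transition state, the quantity that governs the rate constant. In the harmonic treatment I get a barrier of 18.9 kcal/mol at ωB97M-V/def2-TZVP//B3LYP-D3(BJ)/def2-SVP in the gas phase, in free energy (harmonic, 1 atm), above the separated molecules. Read as a shift, the barrier, counted from the separated molecules, rises by 13.4 kcal/mol when free energy (harmonic, 1 atm) takes the place of electronic energy at B3LYP-D3(BJ)/def2-SVP in the gas phase.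

I turn to the treatment of the low modes. Here I read a barrier of 19.3 kcal/mol at ωB97M-V/def2-TZVP//B3LYP-D3(BJ)/def2-SVP in the gas phase, in free energy (low modes after Grimme, 1 atm), above the separated molecules. As a shift, the barrier, counted from the separated molecules, rises by 13.8 kcal/mol when free energy (low modes after Grimme, 1 atm) takes the place of electronic energy at B3LYP-D3(BJ)/def2-SVP in the gas phase.

The last switch is the standard state. I move from the pressure standard to the concentration standard. With the harmonic treatment I now have a barrier of 17.0 kcal/mol at ωB97M-V/def2-TZVP//B3LYP-D3(BJ)/def2-SVP in the gas phase, in free energy (harmonic, 1 M), above the separated molecules. As a shift, the barrier, counted from the separated molecules, rises by 11.5 kcal/mol when free energy (harmonic, 1 M) takes the place of electronic energy at B3LYP-D3(BJ)/def2-SVP in the gas phase. With the low modes after Grimme I have a barrier of 17.4 kcal/mol at ωB97M-V/def2-TZVP//B3LYP-D3(BJ)/def2-SVP in the gas phase, in free energy (low modes after Grimme, 1 M), above the separated molecules. As a shift, the barrier, counted from the separated molecules, rises by 11.9 kcal/mol when free energy (low modes after Grimme, 1 M) takes the place of electronic energy at B3LYP-D3(BJ)/def2-SVP in the gas phase.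

That leaves the end of the path. The step has a reaction energy of -47.1 kcal/mol at B3LYP-D3(BJ)/def2-SVP in the gas phase, in electronic energy, between the minima at the two ends of the path. The step shows a reaction energy of -56.0 kcal/mol at ωB97M-V/def2-TZVP//B3LYP-D3(BJ)/def2-SVP in the gas phase, in electronic energy, between the minima at the two ends of the path.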